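How high is the barrier when this ring gives up carbon monoxide, and which number should I quote?

Let us begin with the drawn reaction: `O=[N+]([O-])c1ccccc1[C:3]1=[CH:9][C:2](=[O:8])[C:1](=[O:6])[O:10]1>>O=[N+]([O-])c1ccccc1[C:3]([CH:9]=[C:2]=[O:8])=[O:10].[C-:1]#[O+:6]`. The reactant is a five-membered ring with two carbonyl groups side by side. C1 stands between the ring oxygen O10 and C2, and it carries the carbonyl oxygen O6. C2 carries the carbonyl oxygen O8. C3 is double-bonded to C9 and carries a benzene ring with a nitro group on the neighbouring ring carbon.

As drawn, from left to right, this step is a loss of carbon monoxide from a furan-2,3-dione to an alpha-oxoketene.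

O10-C1 and C1-C2 break, and C1 leaves with O6 as carbon monoxide. O10-C3 rises to a double bond, C9-C3 drops to a single bond, C2-C9 rises to a double bond, and C1-O6 rises to a triple bond.

What might one guess from the drawing alone? The forecaster pictured two adjacent carbonyl groups in a ring as electronically uncomfortable. The forecaster reasoned that expelling C1 would relieve that discomfort. The forecaster argued that such cyclic diones would need strong heating to lose carbon monoxide. The forecaster inferred its barrier from that need for heat. The forecaster thought the nitro group would nudge the barrier up slightly. For the overall energy, the forecaster reasoned that the two lost single bonds would roughly balance the bonds gained in carbon monoxide and the ketene. The forecaster expected a modestly uphill step in electronic energy.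

Now for the number itself. Several values can be correct for one saddle point, and we will take them in turn. Unless the sentence names something else, read every energy as electronic energy at ωB97M-V/def2-TZVP on geometries from B3LYP-D3(BJ)/def2-SVP in the gas phase and every barrier as measured from the reactant at its lowest located minimum. The calculation arrives at a barrier of 26.1 kcal/mol above the reactant at its lowest located minimum, in electronic energy at ωB97M-V/def2-TZVP//B3LYP-D3(BJ)/def2-SVP in the gas phase. The blind forecast of 32.0 kcal/mol for the barrier in electronic energy above the reactant at its lowest located minimum at ωB97M-V/def2-TZVP//B3LYP-D3(BJ)/def2-SVP in the gas phase turned out 5.9 kcal/mol too high.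

Where does the count begin? A second starting point is available, and from there the same saddle point stands at a barrier of 26.1 kcal/mol above the minimum at the reactant end of the path, in electronic energy at ωB97M-V/def2-TZVP//B3LYP-D3(BJ)/def2-SVP in the gas phase.

What about the method? One set of structures, the saddle point and the minima on both sides as optimised at B3LYP-D3(BJ)/def2-SVP, gives a barrier in electronic energy above the reactant at its lowest located minimum in the gas phase of 26.4 kcal/mol at B3LYP-D3(BJ)/def2-SVP, 25.2 kcal/mol at B3LYP-D3(BJ)/6-31G(d), 26.2 kcal/mol at M06-2X/6-311+G(d,p), 29.7 kcal/mol at PBE0-D3(BJ)/def2-TZVP and 26.1 kcal/mol at ωB97M-V/def2-TZVP. Measured against the level of the geometries, in electronic energy in the gas phase, the change from B3LYP-D3(BJ)/def2-SVP to PBE0-D3(BJ)/def2-TZVP//B3LYP-D3(BJ)/def2-SVP raises the barrier, counted from the reactant at its lowest located minimum, by 3.3 kcal/mol. Next, in electronic energy in the gas phase, the change from B3LYP-D3(BJ)/def2-SVP to B3LYP-D3(BJ)/6-31G(d)//B3LYP-D3(BJ)/def2-SVP lowers the barrier, counted from the reactant at its lowest located minimum, by 1.2 kcal/mol. Likewise, in electronic energy in the gas phase, the change from B3LYP-D3(BJ)/def2-SVP to M06-2X/6-311+G(d,p)//B3LYP-D3(BJ)/def2-SVP moves the barrier, counted from the reactant at its lowest located minimum, by 0.2 kcal/mol: the two values count as about the same.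

The medium is the last thing we vary, with two continuum models for each of two solvents. Going from the gas phase to a conductor-like polarizable continuum model of toluene at B3LYP-D3(BJ)/def2-SVP, in electronic energy, raises the barrier, counted from the reactant at its lowest located minimum, by 1.7 kcal/mol. Similarly, going from the gas phase to the SMD (solvation model based on density) continuum model of toluene at B3LYP-D3(BJ)/def2-SVP, in electronic energy, raises the barrier, counted from the reactant at its lowest located minimum, by 2.8 kcal/mol. For the second solvent, going from the gas phase to a conductor-like polarizable continuum model of acetonitrile at B3LYP-D3(BJ)/def2-SVP, in electronic energy, raises the barrier, counted from the reactant at its lowest located minimum, by 3.2 kcal/mol. Finally, going from the gas phase to the SMD (solvation model based on density) continuum model of acetonitrile at B3LYP-D3(BJ)/def2-SVP, in electronic energy, raises the barrier, counted from the reactant at its lowest located minimum, by 4.5 kcal/mol.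

That leaves the question of where the step leads. The path ends at a reaction energy of 10.0 kcal/mol between the minima at the two ends of the path, in electronic energy at ωB97M-V/def2-TZVP//B3LYP-D3(BJ)/def2-SVP in the gas phase. A second level gives a reaction energy of 16.5 kcal/mol between the minima at the two ends of the path, in electronic energy at B3LYP-D3(BJ)/def2-SVP in the gas phase. Full separation gives a reaction energy of 12.5 kcal/mol between the separate, relaxed molecules of the two sides, in electronic energy at ωB97M-V/def2-TZVP//B3LYP-D3(BJ)/def2-SVP in the gas phase. The blind forecast of 7.0 kcal/mol for the reaction energy in electronic energy between the separate, relaxed molecules of the two sides at ωB97M-V/def2-TZVP//B3LYP-D3(BJ)/def2-SVP in the gas phase turned out 5.5 kcal/mol too low.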